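`COC(=O)C[N+:2]([BH-:8](C)C)=[C:9](C)C`

Take the structures in front of you, class, and start with the atoms around the nitrogen. N2 carries a methylene group that leads on to the ester group, it is joined to B8, and it is joined by a double bond to C9. You see two methyl groups on C9 and two methyl groups on B8, and B8 also holds the hydrogen H8. The formal charges are plus on N2 and minus on B8. Here is the step as drawn: `COC(=O)C[N+:2]([BH-:8](C)C)=[C:9](C)C>>COC(=O)C[N:2]([B:8](C)C)[CH:9](C)C`. As drawn, from left to right, this step is a hydride shift from boron to carbon in the Lewis adduct of a borane and an imine. The step starts from the Lewis adduct of the borane and the imine, and the B-N bond stays; the saddle point and the path are computed here for that adduct alone, in the gas phase.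

Now compare the two sides of that drawing. On the right-hand side the former H8 is bonded to C9, B8 holds its two methyl groups and N2, and both formal charges are gone. The ester group and its methylene link are drawn alike on both sides. Read that as a list of changes: H8-C9 forms and B8-H8 breaks, so one bond forms and one bond breaks. C9-N2 drops to a single bond. H8 passes from B8 to C9 as drawn, and you can put three questions to that passage.

Two conventions come in here. Here the level is B3LYP-D3(BJ)/def2-SVP in the gas phase, energies are told in electronic energy and a barrier is measured from the minimum at the reactant end of the path, save where something else is named. Bond orders are Wiberg bond orders in the IAO basis.

Where on the path does the transition state lie? The transition state lies at 21% of the stretch of the path in which the bonds change. How high does that point stand? The calculation gives a barrier of 24.4 kcal/mol above the minimum at the reactant end of the path, in electronic energy at B3LYP-D3(BJ)/def2-SVP in the gas phase. Beside it stands a barrier of 23.7 kcal/mol above the minimum at the reactant end of the path, in electronic energy at ωB97M-V/def2-TZVP//B3LYP-D3(BJ)/def2-SVP in the gas phase. And how far has the pair H8-C9 and B8-H8 changed there? At the transition state the two forming and breaking bonds stand, on average, at 16% of their change in bond order; under 40% counts as early and over 60% as late, so it is early; the per cent of the stretch measures something else, the place on the way. The path has a single stage.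

Now walk along that path with me. Look at H8 again, with B8-H8 and H8-C9 both in view. 50% into the stretch of the path in which the bonds change, the electronic energy at B3LYP-D3(BJ)/def2-SVP in the gas phase stands at 14.6 kcal/mol above the minimum at the reactant end of the path; H8-C9 is 1.26 Å long (bond order 0.59), B8-H8 is 1.47 Å long (0.30). Go on along the path, class, and keep your eye on the same atom H8. 97% into that stretch the energy stands at -1.3 kcal/mol; H8-C9 is 1.12 Å long (bond order 0.87), B8-H8 is 1.99 Å long (0.05). The path goes on beyond the point at 97% of that stretch: the energy there is still 29.3 kcal/mol above the minimum at the product end of the path. Across the step the calculation finds a reaction energy of -30.6 kcal/mol between the minima at the two ends of the path, in electronic energy at B3LYP-D3(BJ)/def2-SVP in the gas phase.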